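`C1CCC([C:5]([CH:8]=[C:6]=[O:1])=[O:3])C1.C[C:2]#[CH:10]>>C[c:2]1[c:6](=[O:1])[cH:8][c:5](C2CCCC2)[o:3][cH:10]1`

`c1ccc([C:5]([CH:8]=[C:6]=[O:1])=[O:3])cc1.C[C:2]#[CH:10]>>C[c:2]1[c:6](=[O:1])[cH:8][c:5](-c2ccccc2)[o:3][cH:10]1`

The two reactions drawn here belong to one class: read from left to right, each is a [4+2] cycloaddition of an alpha-oxoketene with an alkyne to a 4H-pyran-4-one.

The single change between the two structures is the group on C5: a cyclopentyl ring in the cyclopentyl member, a phenyl ring in the phenyl member. In both members C5 is a ketone carbon, double-bonded to O3 and joined to C8, a CH carbon of the ketene unit, in which C6 stands between C8 and O1. The partner in both is propyne: C2 bears the methyl group and C10 is the terminal CH carbon. The chain O3, C5, C8, C6 spans the alkyne, and two bonds form: O3-C10 and C6-C2. No bond breaks as drawn. O3-C5 drops to a single bond, as does C8-C6; C5-C8 rises to a double bond; C10-C2 goes from a triple to a double bond. C5 takes part in neither new bond. It stands next to O3, one end of O3-C10, and its group stays on it throughout. O1 remains on C6 as a carbonyl oxygen. Each product is a six-membered ring holding one oxygen, with a ketone group opposite that oxygen, a methyl group beside the ketone and the cyclopentyl or phenyl ring beside the ring oxygen.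

Each structure is the one optimised at B3LYP-D3(BJ)/def2-SVP, whatever the level of its energy; either member's barrier starts from the separated molecules; every barrier below is an electronic energy in the gas phase; two barriers that lie 1.0 kcal/mol or less apart count as too close to call. At B3LYP-D3(BJ)/def2-SVP the calculation gives 18.1 kcal/mol for the cyclopentyl member and 16.5 kcal/mol for the phenyl member; the gap is 1.6 kcal/mol, and the lower barrier is the phenyl member's. For the cyclopentyl member the barrier at B3LYP-D3(BJ)/def2-TZVP is 21.9 kcal/mol, for the phenyl member it is 20.3 kcal/mol: the phenyl member has the lower one, by 1.6 kcal/mol. Going from B3LYP-D3(BJ)/def2-SVP to B3LYP-D3(BJ)/def2-TZVP, the barrier of the cyclopentyl member moves by +3.8 kcal/mol, that of the phenyl member by +3.8 kcal/mol; the gap, the phenyl member's barrier less the cyclopentyl member's, stays at -1.6 kcal/mol: no move, to the tenth. Taking the counted pairs of the class together, 299 pairs of 216 reactions, the sizes of the moves have these medians: 3.6 kcal/mol for a barrier, 0.3 kcal/mol for a gap; for eight of ten gaps the move is 0.6 kcal/mol or less; where the gap is called at B3LYP-D3(BJ)/def2-SVP, in 196 pairs, the order holds at B3LYP-D3(BJ)/def2-TZVP in 179, turns in none and is too close to call in 17; this pair is one of those counted. Should a further pair of this class come up, carry the gap over from B3LYP-D3(BJ)/def2-SVP to B3LYP-D3(BJ)/def2-TZVP unchanged and allow 0.6 kcal/mol, which covers eight cases of ten; against a gap's 0.3 kcal/mol, a barrier's own median move is 3.6 kcal/mol: twice as much or more; what is counted is how the change of level carries through a pair, not the error of either level. Here the gap moves by 0.0 kcal/mol and so lies within the 0.6 kcal/mol that eight of ten keep; the phenyl member has the lower barrier at B3LYP-D3(BJ)/def2-SVP and at B3LYP-D3(BJ)/def2-TZVP alike: the order holds.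

How often such an estimate holds was counted on some computed cases of the class; for further cases it may hold less often.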